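`[cH:4]1ccc[c:2]([O:8]C)[c:6]1-[c:7]1[c:1]([F:3])cc(-c2c3c(c(ccc3)OC)ncc2C(=O)OCC)c(OC)[n:5]1`

A quinoline ring system and a pyridine ring are joined by a bond between ring carbons, and the pyridine is joined in turn to a benzene ring, giving a chain of aromatic units. The quinoline carries an ethyl ester on the carbon beside the join and a methoxy group on its benzo ring, on the carbon adjacent to the ring fusion at the nitrogen end. The pyridine carries a methoxy group of its own on the carbon between the quinoline join and N5. The whole reads `[cH:4]1ccc[c:2]([O:8]C)[c:6]1-[c:7]1[c:1]([F:3])cc(-c2c3c(c(ccc3)OC)ncc2C(=O)OCC)c(OC)[n:5]1`. The same drawing serves for start and end, and no bond forms or breaks along the way.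

The turning bond is C7-C6, the bond between the pyridine and the benzene ring. In the pyridine, C7 lies between C1 and N5; in the benzene ring, C6 lies between C2 and C4. The motion is a biaryl-type turn through the plane. Next to the axis, C2 bears a methoxy group, C4 bears a hydrogen, C1 bears a fluorine and N5 is bare. OrbMol v2 (a neural network potential) produced both geometries and energies. Going through the plane brings C1 past C4 and N5 past C2.

The drawing settles the connections and leaves the shape open. How far do the rings turn from each other at each stationary point? How tight do the contacts become on the two edges of the passage? Does the axis change its length, and do the angles beside it open? How high is the barrier, and do the end and the start lie level?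

The potential was built to copy ωB97M-V/def2-TZVPD. The twist gives the coordinate to follow. The twist of one ring against the other is about 55° in the first minimum, 1° in the transition structure and about 60° in the second minimum. At the saddle point the torsion angle C1-C7-C6-C2 comes to 180°.

The contacts come next, one edge at a time. Where C1 passes C4, F3···H4 closes to 1.99 Å at the saddle. On the edge where N5 faces C2, the closest contact at the saddle point is N5···O8 at 2.58 Å.

The axis and the angle beside it complete the geometry. C7-C6 is 1.48 Å in the first minimum, 1.49 Å at the saddle and 1.48 Å in the second minimum. The angle C1-C7-C6 reads 126° at the saddle, against 122° in the first minimum and 122° in the second minimum.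

The energies remain. The zero is the first minimum, with gas-phase electronic energy. The passage runs over a saddle point 6.7 kcal/mol above the start. The path was followed from a single starting conformer. The end minus the start comes to 0.5 kcal/mol, and the two count as level. A second flat form, C1 beside C2, was left out.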